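The forecaster thought at once that the linear chain of two nitrogen atoms and one oxygen atom would be a reluctant partner. The reaction as drawn is `[N-:4]=[N+:6]=[O:9].CCCC[C:7]#[CH:3]>>CCCC[c:7]1[o:9][n:6][n:4][cH:3]1`. The step drawn here, read from left to right, is a 1,3-dipolar cycloaddition of nitrous oxide to an alkyne. Partner A is `[N-:4]=[N+:6]=[O:9]`, which bears N4, N6 and O9, and partner B is `[CH:3]#[C:7]CCCC`, which bears C3 and C7.

The drawing settles the connectivity. C3 and C7 are the two ends of the triple bond, and N6 stands in the middle of the chain between N4 and O9. As drawn, N4 carries a negative formal charge and N6 a positive one. Two bonds form: O9 joins C7, the alkyne carbon that carries the butyl chain, and N4 joins C3, the terminal alkyne carbon that carries hydrogen. N6 forms no new bond and stays between N4 and O9. The product ring holds five atoms, running C7, O9, N6, N4, C3 and closing back on C7. The cyclic product keeps every atom of both partners.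

The forecaster pictured the triple bond and the two cumulated double bonds of partner A as merely reorganised into the ring. The forecaster reasoned that the butyl group would do little for the orbital match and would mainly bias where each end goes. It reasoned that C3 would be the more nucleophilic end and would reach for N4 as an electrophilic terminus. Oxygen was thought to be the weaker partner and should stay back toward C7. The forecaster expected N4-C3 to be the more developed bond at the transition state, with O9-C7 still long. The forecaster concluded that the polarised alkyne and the weak oxygen terminus would impose that difference.

The forecaster judged that the frontier orbitals of partner A would lie low and that its cumulated bonds would be strong. Distorting it toward the bent geometry of the ring should cost a great deal. The alkyne would also have to bend its substituents out of line. The forecaster inferred the height of the barrier above the complex from these costs. The forecaster assumed that the step would release a limited amount of energy, since partner A should be so stable. The forecaster pictured both forming bonds past contact yet short of their final lengths. It concluded that the transition state should be central.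

The energies come next. What follows is electronic energy at ωB97M-V/def2-TZVP on geometries from B3LYP-D3(BJ)/def2-SVP in the gas phase, with each barrier counted from the complex of the two partners, wherever nothing else is named. For the climb to the transition state, the calculation gives a 30.6 kcal/mol barrier in electronic energy above the complex of the two partners at ωB97M-V/def2-TZVP//B3LYP-D3(BJ)/def2-SVP in the gas phase. The blind forecast of 29.0 kcal/mol for the barrier in electronic energy above the complex of the two partners at ωB97M-V/def2-TZVP//B3LYP-D3(BJ)/def2-SVP in the gas phase proved 1.6 kcal/mol too low, which counts as a hit. Beyond the transition state lies a reaction energy of -44.2 kcal/mol in electronic energy between the minima at the two ends of the path at ωB97M-V/def2-TZVP//B3LYP-D3(BJ)/def2-SVP in the gas phase. Along the path the bonds change in one stage, through a saddle point with a single imaginary frequency of 492i cm-1. O9-C7 makes up 36% of the stretching of the two forming bonds in the imaginary mode, and N4-C3 makes up 64% of the stretching of the two forming bonds in the imaginary mode.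

Now the geometry of that saddle point, beginning with the carbon-oxygen contact. The optimised structure has an O9-C7 distance of 2.18 Å at the transition state, beside an O9-C7 distance of 1.33 Å at the product end of the path. The blind forecast of 2.45 Å for O9-C7 at the transition state proved 0.27 Å too long. The nitrogen-carbon contact shows an N4-C3 distance of 2.01 Å, beside an N4-C3 distance of 1.37 Å at the product end of the path. The blind forecast of 2.15 Å for N4-C3 at the transition state proved 0.14 Å too long, which counts as a hit.

How far have the bonds come? Bond orders are Wiberg bond orders in the IAO basis and charges are IAO charges, at B3LYP-D3(BJ)/def2-SVP. In the forming bonds the calculation finds a bond order of 0.26 for O9-C7 at the transition state and a bond order of 0.39 for N4-C3. The bonds of the old framework carry a bond order of 1.43 for O9-N6, a bond order of 2.12 for N6-N4 and a bond order of 2.48 for C7-C3. Between the frontier orbitals of the separate partners, the gap from the HOMO of partner A to the LUMO of partner B at B3LYP-D3(BJ)/def2-SVP, 10.5 eV, is larger than the gap from the HOMO of partner B to the LUMO of partner A at B3LYP-D3(BJ)/def2-SVP, 6.8 eV. Partner B has given up 0.11 e of charge at the transition state, and partner A has taken up 0.11 e of charge at the transition state. On the scale of the bond orders, O9-C7 has covered 22% of the way to its product bond order at the transition state, and N4-C3 has covered 31% of the way to its product bond order. The step carries a synchronicity of 0.82 at the transition state, and the two forming bonds have made 26% of their change in bond order on average at the transition state. The blind forecast that the transition state would be central does not hold: the transition state is early.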